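A: Every bond stays in place across this step, and the start and end are drawn alike. Here is the molecule: `Cc1ccn2c(c1)[n:4][c:1](-[c:6]1[c:2]([Br:3])ccc[cH:9]1)[c:7]2[CH2:5]N(C)C`.

B: Walk me through the drawing.

A: A six-membered ring shares a nitrogen with a five-membered ring, and that five-membered ring holds N4, C1 and C7. A methyl group sits on the six-membered ring, away from C1-C6. That bond joins C1 to a benzene ring. The carbon on C7 carries H5 and a dimethylamino group.

B: What moves, then?

A: The step is a turn around the bond between two aromatic rings, by way of the flat form.

B: Where do the figures come from?

A: The source of the coordinates and energies is OrbMol v2 (a neural network potential).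

B: What flanks the turning bond on each ring?

A: Next to the axis, C2 bears a bromine, C9 bears a hydrogen, C7 bears a methylene carbon and N4 is bare.

B: Which atoms meet as the rings go through?

A: Going through the plane brings C7 past C9 and N4 past C2. Both edges pass at once, one on each side of the turning bond.

B: How does the turning run from end to end?

A: The twist about C1-C6 is about 55° at the outset, 6° at the top and about 85° at the finish. The dihedral angle C7-C1-C6-C2 measures 174° at the top.

B: What happens at the hinge itself?

A: C1-C6 keeps the value 1.48 Å from start to end. The angle C1-C6-C2 is 123° at the outset, 125° at the top and 122° at the finish.

B: And the contacts on the two edges?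

A: On the edge where C7 faces C9, the closest contact at the top is H5···H9 at 1.93 Å. Where N4 passes C2, N4···Br3 closes to 2.97 Å at the top.

B: What stands behind the energies?

A: The potential approximates ωB97M-V with def2-TZVPD.

B: And what does the passage cost?

A: The scale is gas-phase electronic energy, from the starting minimum. This passage takes a climb of 7.3 kcal/mol to the saddle point. The path was followed from one starting conformer.

B: Which end lies lower?

A: The end minus the start is 0.4 kcal/mol, too little to call one the lower.

B: What about the other way through?

A: The passage with C7 facing C2 was not computed.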